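`C[Si](C)(C)O[CH2:4][CH2:5][O:6][C:7](C)=[O:8]`

Note to self, reading the drawing: a trimethylsilyloxy group sits on C4, and the acetate oxygen O6 sits on the neighbouring carbon C5. The step as drawn is `C[Si](C)(C)O[CH2:4][CH2:5][O:6][C:7](C)=[O:8]>>C[C:7]([OH:8])=[O:6].C[Si](C)(C)O[CH:4]=[CH2:5]`. As drawn, from left to right, this step is an ester pyrolysis (syn elimination of an acid from a carboxylic or carbonic ester). The left side is a single molecule, an acetate ester with a two-carbon chain between O6 and the silyl ether oxygen. Both chain carbons are methylene groups, and H4 is one of the two hydrogens on C4. C7 carries a methyl group and the carbonyl oxygen O8. H4 passes from C4 to O8: the H4-C4 bond breaks and the H4-O8 bond forms. The C5-O6 bond breaks as well. C4-C5 rises to a double bond, O6-C7 rises to a double bond, and C7-O8 drops to a single bond. The six atoms H4, C4, C5, O6, C7 and O8 make up the ring of the transition state. The right side has two separate molecules. One is acetic acid, `C[C:7](=[O:6])[OH:8]`, with O8 as its hydroxyl oxygen and O6 as its carbonyl oxygen. The other is trimethylsilyl vinyl ether, `[CH2:5]=[CH:4]O[Si](C)(C)C`, with the silyloxy group on C4 and C5 as a methylene end.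

Both levels are run on one set of geometries, from B3LYP-D3(BJ)/def2-SVP; electronic energies in the gas phase are used throughout; reaction energies are differences between the separate, relaxed molecules of the two sides. From B3LYP-D3(BJ)/def2-SVP to B3LYP-D3(BJ)/def2-TZVP this step's reaction energy goes from 15.5 kcal/mol to 10.9 kcal/mol; the shift is -4.6 kcal/mol. Within the class, over 220 counted steps, shifts run from -6.3 kcal/mol to -4.7 kcal/mol in eight cases of ten, with a median of -5.3 kcal/mol; among those counted, this step lies over that span. Given a further step of the class, take 5.3 kcal/mol off the value at B3LYP-D3(BJ)/def2-SVP, and the result estimates its reaction energy at B3LYP-D3(BJ)/def2-TZVP, with a margin of 1.0 kcal/mol (how far the span above reaches from its median); it is the shift's spread that the margin measures: how near either level comes to the true value is another matter. On this step: 15.5 kcal/mol less 5.3 kcal/mol gives 10.2 kcal/mol, against 10.9 kcal/mol at B3LYP-D3(BJ)/def2-TZVP; the difference, 0.7 kcal/mol, is inside the margin; a step beyond the span's end nearer the median can still lie inside the margin, which is the span's longer side.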